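On seeing the two structures, the forecaster thought of a single ring closure. It reasoned that a three-atom unit would add across a triple bond. The molecules are `C[N-:9][N+:6]#[C:7]C(C)=O` and `[CH:1]#[C:5]Cl`, and the product is `CC(=O)[c:7]1[n:6][n:9](C)[cH:1][c:5]1Cl`, whose ring has five members. In the drawn structures C7 carries an acetyl group, N9 carries a methyl group, C5 carries the chlorine and C1 carries a hydrogen. The bond C7-C5 forms, and so does N9-C1.

How high would the climb be? The forecaster reasoned that no bond has to break. It expected the ring closure to release energy and the climb to stay limited for that reason. The forecaster assumed that the count would start from the preformed complex, and it expected the cost of organising two molecules to add to the free energy.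

Where on the path would the saddle point lie? The forecaster argued that the three-atom unit must bend out of its linear shape. It judged the alkyne to be small and open to approach. From these two thoughts it expected an early transition state, and it expected both new contacts to stand well above their lengths in the finished ring.

Which of the two contacts would be the tighter one? The forecaster thought that the acetyl group would draw electron density away from C7. It reasoned that chlorine would leave C5 as the poorer carbon of the alkyne. It expected the carbon-carbon contact to be the shorter of the two and the nitrogen-carbon contact to be the longer.

Now to the calculation, beginning with names: partner A is `C[N-:9][N+:6]#[C:7]C(C)=O`, which bears N6, C7 and N9, and partner B is `[CH:1]#[C:5]Cl`, which bears C1 and C5.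

The geometry comes next. The optimised saddle point has C7-C5 at 2.32 Å at the transition state. The forecast of 2.20 Å for C7-C5 came out 0.12 Å too short, which counts as a hit. For scale, the ring that closes in the end shows C7-C5 at 1.43 Å at the product end of the path.

The other contact is the one between nitrogen and the carbon that bears hydrogen. At the same saddle point the structure has N9-C1 at 2.45 Å at the transition state. On this distance, the forecast of 2.42 Å for N9-C1 came out 0.03 Å too short, which counts as a hit. The finished ring has N9-C1 at 1.36 Å at the product end of the path.

How far has the bonding come at these distances? A word on the measures is needed: charges are IAO charges and bond orders are Wiberg bond orders in the IAO basis, at B3LYP-D3(BJ)/def2-SVP. By these measures C7-C5 stands at 17% of its change in bond order at the transition state, and N9-C1 stands at 14% of its change in bond order. On average the two forming bonds stand at 15% of their change in bond order. As to the place of the saddle point on the path, the blind forecast that the transition state would be early holds: the transition state is early.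

What does it cost each molecule to reach this shape? Here energies enter, and what follows is free energy (harmonic, 1 atm) at ωB97M-V/def2-TZVP on geometries from B3LYP-D3(BJ)/def2-SVP in the gas phase wherever nothing else is named, with each barrier counted from the complex of the two partners. The 10.6 kcal/mol of electronic energy to distort partner A, the 7.1 kcal/mol of electronic energy to distort partner B and the electronic interaction energy of -10.8 kcal/mol between them add up to the barrier of 6.9 kcal/mol in electronic energy above the separated molecules at B3LYP-D3(BJ)/def2-SVP in the gas phase.

What remains is the height of the climb from the complex. The calculation finds a barrier in free energy (harmonic, 1 atm) above the complex of the two partners at ωB97M-V/def2-TZVP//B3LYP-D3(BJ)/def2-SVP in the gas phase that comes to 16.3 kcal/mol. Against this value, the blind forecast of 17.0 kcal/mol for the barrier in free energy (harmonic, 1 atm) above the complex of the two partners at ωB97M-V/def2-TZVP//B3LYP-D3(BJ)/def2-SVP in the gas phase came out 0.7 kcal/mol too high, which counts as a hit.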